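Made and broken in `C=[N:6][CH2:5][CH:2](N)[OH:9]>>C=[N:6][CH:2](N)[CH2:5][OH:9]`: C2-N6 and C5-O9 form, C2-O9 and C5-N6 break. The steps of one class all share one pattern of changing bonds between the same elements; in this step a carbon-nitrogen bond forms, a carbon-oxygen bond forms, a carbon-nitrogen bond breaks and a carbon-oxygen bond breaks; the members are steps that start from one molecule, taken from two public data sets and computed anew. In the steps of one class the same bonds change and the same ones share an atom; the members have at most 10 non-hydrogen atoms.

The reactant has six non-hydrogen atoms, no ring and no formal charge. A terminal methylene carbon is double-bonded to N6, an imine nitrogen, and N6 has a single bond to C5. C5 is a methylene carbon joined to C2. C2 bears a hydrogen, an amino group and the hydroxyl group whose oxygen is O9. The amino nitrogen and N6 are the two nitrogens of the molecule, and O9 is its one oxygen. Of the four reacting atoms, two are carbons, C2 and C5, and the other two, N6 and O9, are the heteroatoms that swap places between them. At the saddle point C2, O9, C5 and N6 form a ring of four atoms. In the product C2 bears N6, the amino group and a hydrogen, and C5 is a methylene carbon bearing the hydroxyl group through O9.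

On geometries from B3LYP-D3(BJ)/def2-SVP throughout: electronic energies in the gas phase, with barriers from the minimum at the reactant end of the path. 95.6 kcal/mol at M06-2X/def2-TZVP, 92.6 kcal/mol at ωB97M-V/def2-TZVP: this step's barrier moves by -3.0 kcal/mol between the two. Among the 107 steps of its class computed alike the median move is -2.1 kcal/mol; between -3.6 kcal/mol and -0.8 kcal/mol lie eight of ten: this step lies inside that span. The barrier at ωB97M-V/def2-TZVP of a next step computed alike is estimated by its barrier at M06-2X/def2-TZVP with the class's median added, give or take 1.5 kcal/mol: of the steps counted, eight of ten or more bear that out. This step's own barriers, 95.6 kcal/mol at M06-2X/def2-TZVP and 92.6 kcal/mol at ωB97M-V/def2-TZVP, differ by 3.0 kcal/mol; the class's median added gives a sum of 93.5 kcal/mol, 0.9 kcal/mol away: within the allowance. This step is itself among the 107 steps counted.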